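Which carbon of the alkyne does the nitrone oxygen bond to? The nitrone is `c1ccc([N+:7](=[CH2:3])[O-:1])cc1`: N7 carries the phenyl ring, the methylene carbon C3 and the oxygen O1, with a formal positive charge on N7 and a formal negative charge on O1. The alkyne is `c1ccc([C:8]#[CH:2])nc1`: its triple bond joins C2, which keeps a hydrogen, to C8, which carries the pyridine ring at the ring carbon beside the ring nitrogen. Each end of the nitrone can meet each carbon of the triple bond, and this gives a fork with two branches.

On the substituted carbon at carbon path, drawn as `c1ccc([N+:7](=[CH2:3])[O-:1])cc1.c1ccc([C:8]#[CH:2])nc1>>c1ccc([N:7]2[CH2:3][C:8](c3ccccn3)=[CH:2][O:1]2)cc1`, C3-C8 and O1-C2 form, and the product is `C1=C(c2ccccn2)CN(c2ccccc2)O1`. On the substituted carbon at oxygen path, drawn as `c1ccc([N+:7](=[CH2:3])[O-:1])cc1.c1ccc([C:8]#[CH:2])nc1>>c1ccc([N:7]2[CH2:3][CH:2]=[C:8](c3ccccn3)[O:1]2)cc1`, C3-C2 and O1-C8 form, and the product is `[CH:2]1=[C:8](c2ccccn2)[O:1][N:7](c2ccccc2)[CH2:3]1`. Each path makes one new carbon-carbon bond and one new carbon-oxygen bond, and each closes a five-membered ring. The two products differ in where the pyridine-bearing carbon stands in that ring: in one it is bonded to the methylene carbon, in the other to the oxygen. On both paths C3-N7 drops to a single bond, and the alkyne's triple bond is drawn as a double bond in each product.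

Several things stay open. How far have the new bonds come at each transition state, and do the two bonds of a path come on equally? How high is each barrier? Can one path be named from the gap between them?

At each transition state the reacting atoms form a ring of five atoms. Bond orders are Wiberg bond orders in the IAO basis, at B3LYP-D3(BJ)/def2-SVP. The optimised structure on the way to `[CH:2]1=[C:8](c2ccccn2)[CH2:3][N:7](c2ccccc2)[O:1]1` shows lengths of 2.22 Å for C3-C8 and 2.17 Å for O1-C2 at the transition state of the substituted carbon at carbon path. In that same structure, C3-C8 has covered 30% of the way to its product bond order, and O1-C2 has covered 26% of the way to its product bond order.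

The structure on the way to `[CH:2]1=[C:8](c2ccccn2)[O:1][N:7](c2ccccc2)[CH2:3]1` has lengths of 2.13 Å for C3-C2 and 2.32 Å for O1-C8 at the transition state of the substituted carbon at oxygen path. Here C3-C2 has covered 36% of the way to its product bond order, and O1-C8 has covered 19% of the way to its product bond order.

Now the heights. For all that comes, energies are given in electronic energy at ωB97M-V/def2-TZVP//B3LYP-D3(BJ)/def2-SVP in the gas phase and a barrier is counted from the separated molecules, unless something else is named. Set side by side in the calculation, the barrier in electronic energy above the separated molecules at ωB97M-V/def2-TZVP//B3LYP-D3(BJ)/def2-SVP in the gas phase on the substituted carbon at carbon path, 7.6 kcal/mol, and that on the substituted carbon at oxygen path, 7.9 kcal/mol, are about the same. As a gap, the barrier in electronic energy above the separated molecules at ωB97M-V/def2-TZVP//B3LYP-D3(BJ)/def2-SVP in the gas phase of the substituted carbon at oxygen path and that of the substituted carbon at carbon path lie 0.3 kcal/mol apart, which counts as about the same. For the fork as posed, the substituted carbon at carbon path and the substituted carbon at oxygen path lie too close to name a winner.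

What, then, can be said of the two transition states themselves? Where do they stand along the way from the separated molecules to the products? The transition state is early in both paths. Do the two new bonds of each path keep pace with one another? C3-C8 and O1-C2 are about equally far along at the transition state of the substituted carbon at carbon path, whereas at the transition state of the substituted carbon at oxygen path, O1-C8 is less advanced than C3-C2.

What of the two five-membered rings at the far side of the fork? For the products, the reaction energy in electronic energy between the separate, relaxed molecules of the two sides at ωB97M-V/def2-TZVP//B3LYP-D3(BJ)/def2-SVP in the gas phase on the substituted carbon at carbon path, -57.3 kcal/mol, and that on the substituted carbon at oxygen path, -57.0 kcal/mol, are about the same. The method that supplied the geometries has its own pair of barriers, and the barrier in electronic energy above the separated molecules at B3LYP-D3(BJ)/def2-SVP in the gas phase on the substituted carbon at carbon path, 2.0 kcal/mol, and that on the substituted carbon at oxygen path, 1.3 kcal/mol, are about the same.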